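Bonds to make and bonds to break, in `C[CH:9]([O:4][NH:7]O)[CH:3](C)C>>C[CH-:9]/[O+:4]=[N:7]\O.C[CH2:3]C`: C3-H7 forms, C9-C3 breaks and N7-H7 breaks. Let us read the left side slowly. C9 carries a methyl group, O4 and C3. C3 carries two methyl groups. O4 links C9 to N7, and N7 holds H7 and a hydroxyl group as well as O4. On the right we have two molecules. One is `C[CH2:3]C`, which is C3 with its two methyl groups and the former H7 now attached. The other is `C[CH-:9]/[O+:4]=[N:7]\O`, where the drawing places a formal negative charge on C9 and a formal positive charge on O4. So H7 has to travel from nitrogen to carbon, and the carbon it lands on has to part from C9, all within this one step.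

The structures of the saddle point and of the minima on both sides were optimised at B3LYP-D3(BJ)/def2-SVP in gas phase, and every other level here is a single point on those geometries. Two questions go on the board. How high is this barrier at each level we have? And how far does the number differ from one level to the next? We fix the convention: unless something else is named, an energy here is an electronic energy at B3LYP-D3(BJ)/def2-SVP in the gas phase, and a barrier is counted from the minimum at the reactant end of the path.

We start with what each change of level does to the barrier, and only then do we write down the barriers. Take the level the geometries come from and its dispersion term: at B3LYP-D3(BJ)/def2-SVP, in electronic energy, the D3(BJ) dispersion term moves the barrier, counted from the minimum at the reactant end of the path, by 0.4 kcal/mol, which counts as about the same. Next on the board is a different functional with a different basis set: going from B3LYP-D3(BJ)/def2-SVP to M06-2X/def2-TZVP//B3LYP-D3(BJ)/def2-SVP, in electronic energy in the gas phase, raises the barrier, counted from the minimum at the reactant end of the path, by 7.9 kcal/mol. We write the remaining level beside it: going from B3LYP-D3(BJ)/def2-SVP to ωB97M-V/def2-TZVP//B3LYP-D3(BJ)/def2-SVP, in electronic energy in the gas phase, raises the barrier, counted from the minimum at the reactant end of the path, by 6.8 kcal/mol.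

Now the barriers themselves, in one line: keeping the structures of the saddle point and of the minima on both sides as B3LYP-D3(BJ)/def2-SVP gave them, the barrier in electronic energy above the minimum at the reactant end of the path in the gas phase is 75.0 kcal/mol at B3LYP-D3(BJ)/def2-SVP, 74.5 kcal/mol at B3LYP/def2-SVP, 82.9 kcal/mol at M06-2X/def2-TZVP and 81.8 kcal/mol at ωB97M-V/def2-TZVP.

Now the other end of the path. What separates the two minima? The calculation assigns this pair a reaction energy of 43.6 kcal/mol in electronic energy between the minima at the two ends of the path at B3LYP-D3(BJ)/def2-SVP in the gas phase. Next to it stands a reaction energy of 40.1 kcal/mol in electronic energy between the minima at the two ends of the path at B3LYP/def2-SVP//B3LYP-D3(BJ)/def2-SVP in the gas phase. Then comes a reaction energy of 54.1 kcal/mol in electronic energy between the minima at the two ends of the path at M06-2X/def2-TZVP//B3LYP-D3(BJ)/def2-SVP in the gas phase. Our list closes with a reaction energy of 54.0 kcal/mol in electronic energy between the minima at the two ends of the path at ωB97M-V/def2-TZVP//B3LYP-D3(BJ)/def2-SVP in the gas phase.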